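Look at what sits on and next to the reacting atoms in this reaction: `CC(C)(C)[C:10]1=[CH:9][CH2:8][S:4](=O)(=O)[CH2:7][CH:2]=[CH:5]1>>CC(C)(C)/[C:10]([CH:9]=[CH2:8])=[CH:5]/[CH:2]=[CH2:7].O=[S:4]=O`. The step drawn here, read from left to right, is a cheletropic loss of sulfur dioxide from a 2,7-dihydrothiepine 1,1-dioxide to a hexa-1,3,5-triene whose middle double bond is cis along the chain. What does the drawing give you? S4 bears two oxygens and closes a seven-membered ring through two methylene carbons, C7 and C8. C8 is bonded to C9, and C7 to C2. The ring holds two double bonds, one between C9 and C10, the other between C2 and C5, and a single bond joins C5 to C10. C10 carries the tert-butyl group, two bonds from C8 and three bonds from C7; C9, C5 and C2 each carry one hydrogen. Which bonds change? Two bonds break, C8-S4 and C7-S4, and S4 leaves with its two oxygens as sulfur dioxide. C8-C9, C10-C5 and C2-C7 each rise to a double bond, while C9-C10 and C5-C2 each drop to a single bond. What is new in the product? The ring is gone, and C8 and C7 are now the methylene ends of an open chain. Both barriers count from the reactant at its lowest located minimum, at B3LYP-D3(BJ)/def2-SVP in the gas phase, with geometries and harmonic frequencies of that level; in this class one molecule passes through the saddle point. The zero-point energy is the vibrational energy left at absolute zero; the saddle point's share less the starting point's is added to the electronic barrier. This step's barrier goes from 22.1 kcal/mol in electronic energy to 19.4 kcal/mol with zero-point energy: by -2.7 kcal/mol. Among 109 steps of this class the correction runs from -3.0 kcal/mol to -2.5 kcal/mol in four cases of five, with -2.7 kcal/mol as its median; the step told here lies inside that range. An estimate for a further step of the class: its electronic barrier with 2.7 kcal/mol taken off, give or take 0.3 kcal/mol; at least four counted steps in five bear that out. 22.1 kcal/mol less 2.7 kcal/mol leaves 19.4 kcal/mol; computed: 19.4 kcal/mol; the gap, 0.0 kcal/mol, lies inside the margin. This step's electronic barrier is better taken from ωB97M-V/def2-TZVP, which on the same geometries gives 39.2 kcal/mol.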